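The question is which bonds change in `[CH3:1][OH:5].COC(=O)OC[CH:8]=[O:9]>>[CH2:1]=[O:5].COC(=O)OC[CH2:8][OH:9]` and what barrier the step has. As drawn, from left to right, this step is an uncatalysed transfer of two hydrogens from an alcohol to a carbonyl group. Two bonds have to be made, H1-C8 and H5-O9, and two have to be broken, H1-C1 and O5-H5. C1-O5 rises to a double bond, and C8-O9 drops to a single bond. The alcohol `[CH3:1][OH:5]` is methanol: C1 carries three hydrogens, H1 among them, and O5 carries H5. The carbonyl partner `COC(=O)OC[CH:8]=[O:9]` is an aldehyde: C8 carries one hydrogen, is double-bonded to O9 and is joined to a methylene carbon. That methylene carbon bears an oxygen of a methyl carbonate group. On the product side, `[CH2:1]=[O:5]` is formaldehyde, with two hydrogens left on C1 and none on O5. The other product, `COC(=O)OC[CH2:8][OH:9]`, is an alcohol: C8 carries two hydrogens, the former H1 one of them, and O9 carries the former H5. All four species are neutral as drawn. A barrier is counted from the separated molecules; one level serves throughout, B3LYP-D3(BJ)/def2-SVP, and the energies are electronic; the structures are the gas-phase ones throughout, and a solvent model is laid on them in single-point calculations. This step's barrier stands at 19.8 kcal/mol in the gas phase and at 23.7 kcal/mol in a conductor-like polarizable continuum model of acetonitrile: a change of +3.9 kcal/mol. Taking the 249 counted steps of the class together, this change of medium moves the barrier by +2.4 kcal/mol in the median; +1.7 kcal/mol to +3.0 kcal/mol covers eight of ten steps; this step, itself counted, lies above that span. As for a further step of this class, the estimate of the barrier in the conductor-like model of acetonitrile is the value in the gas phase plus 2.4 kcal/mol, in most cases within 0.7 kcal/mol (so far does the span reach from its median); that margin is on the change of medium alone. On the present step 19.8 kcal/mol plus 2.4 kcal/mol comes out at 22.2 kcal/mol, and the calculation in the conductor-like model of acetonitrile has 23.7 kcal/mol, a distance of 1.5 kcal/mol, outside the margin; without the 2.4 kcal/mol of the rule the gap is 3.9 kcal/mol.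

How often such an estimate holds was counted on some computed cases of the class; for further cases it may hold less often.

With the geometries unchanged, a better level, ωB97M-V/def2-TZVP, gives this step a gas-phase barrier of 29.1 kcal/mol.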